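Notes to self, reading this step from the drawings. The two molecules are the nitrone `C=C/[CH:4]=[N+:1](/C)[O-:7]` and the alkene `C[C:2](C)=[CH:8][N+](=O)[O-]`. On the nitrone, C4 carries a hydrogen and a vinyl group and is double-bonded to N1. N1 carries a methyl group and O7; N1 is drawn with a formal positive charge and O7 with a formal negative charge. On the alkene, C2 carries two methyl groups and is double-bonded to C8, and C8 carries a hydrogen and the nitro group. The whole step as drawn is `C=C/[CH:4]=[N+:1](/C)[O-:7].C[C:2](C)=[CH:8][N+](=O)[O-]>>C=C[C@H:4]1[N:1](C)[O:7][C@@H:8]([N+](=O)[O-])[C:2]1(C)C`.

The step drawn here, read from left to right, is a 1,3-dipolar cycloaddition of a nitrone to an alkene.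

Reading the two sides against each other: two bonds form, C4-C2 and O7-C8. C4-N1 drops to a single bond, and C2-C8 drops to a single bond. The product holds a five-membered ring made of C4, N1, O7, C8 and C2. The vinyl group stays on C4, the methyl group stays on N1, the nitro group stays on C8, and both methyl groups stay on C2. The formal charges on N1 and O7 are absent from the product as drawn. The vinyl group's own double bond is drawn alike on both sides.

Two conventions to keep in mind when rereading this. Unless the sentence names something else, read every energy as electronic energy at B3LYP-D3(BJ)/def2-SVP in the gas phase and every barrier as measured from the complex of the two partners. Also, bond orders are Wiberg bond orders in the IAO basis and charges are IAO charges.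

Look at C4 and C2, and at O7 and C8: once 2% of the stretch of the path in which the bonds change lies behind, the electronic energy at B3LYP-D3(BJ)/def2-SVP in the gas phase has come to 8.3 kcal/mol above the complex of the two partners; C4-C2 measures 2.71 Å (bond order 0.06), O7-C8 measures 2.42 Å (0.07).

Where does the transition state lie? The transition state comes at 51% of the stretch of the path in which the bonds change. The reacting atoms form a ring of five atoms there, and the shape is exo, with the nitro group as the reference group.

How far have the two new bonds come at that point? Early or late is judged here by the bond orders: on average the two forming bonds have come 45% of their way at the transition state (early under 40%, late over 60%), which makes it central; the place on the way, in per cent of the stretch, is a second measure.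

How high is the saddle point? The calculation comes to a barrier that comes to 22.7 kcal/mol in electronic energy above the complex of the two partners at B3LYP-D3(BJ)/def2-SVP in the gas phase. Beside it stands a barrier that comes to 24.3 kcal/mol in electronic energy above the complex of the two partners at ωB97M-V/def2-TZVP//B3LYP-D3(BJ)/def2-SVP in the gas phase.

The path runs in one stage.

And where do C4 and C2, O7 and C8 stand on the other side of the saddle point? Once 99% of the stretch of the path in which the bonds change lies behind, the electronic energy at B3LYP-D3(BJ)/def2-SVP in the gas phase has come to 3.2 kcal/mol below the complex of the two partners; C4-C2 measures 1.60 Å (bond order 0.92), O7-C8 measures 1.45 Å (0.96).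

From the point at 99% of that stretch the energy has 9.3 kcal/mol yet to fall to the minimum at the product end of the path. The step comes out with a reaction energy of -12.5 kcal/mol in electronic energy between the minima at the two ends of the path at B3LYP-D3(BJ)/def2-SVP in the gas phase. This step's reaction energy is better taken from ωB97M-V/def2-TZVP, which on the same geometries gives -22.6 kcal/mol.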